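`CC(C)/[CH:9]=[S+:6]/[O-:5].C[C:7]#[CH:3]>>CC(C)[C@@H:9]1[S:6][O:5][CH:3]=[C:7]1C`

`CC(C)/[CH:9]=[S+:6]/[O-:5].CC[C:7]#[CH:3]>>CC[C:7]1=[CH:3][O:5][S:6][C@H:9]1C(C)C`

The two reactions drawn here belong to one class: read from left to right, each is a 1,3-dipolar cycloaddition of a sulfine (a thiocarbonyl oxide) to an alkyne.

The methyl member and the ethyl member start from the same sulfine: an isopropyl group on C9, a carbon-sulfur double bond from C9 to S6, and O5 on S6, drawn with a positive charge on S6 and a negative charge on O5. C9, S6 and O5 are the three atoms of the dipole. The partner in each case is a terminal alkyne, with C3 as the end carbon, carrying its hydrogen, and C7 as the inner carbon of the triple bond. Two bonds form, the same two in both members: C9-C7 joins the sulfine carbon to the inner alkyne carbon, and O5-C3 joins the oxygen to the end carbon. As drawn, C9-S6 drops to a single bond, C7-C3 is a double bond in the product, and the charges on S6 and O5 are gone. The one change is the group on C7: a methyl group in the methyl member, an ethyl group in the ethyl member. That group stands directly on an atom that takes a new bond. Each product is a five-membered ring of C9, S6, O5, C3 and C7, with the isopropyl group on C9 and the ring double bond between C3 and C7.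

Two barriers that lie 1.0 kcal/mol or less apart count as too close to call; both members' barriers are counted from the separated molecules; the numbers compared are barriers at B3LYP-D3(BJ)/def2-SVP in the gas phase; one set of geometries, from B3LYP-D3(BJ)/def2-SVP, serves both kinds of energy, and the harmonic frequencies come from there too; a zero-point-corrected energy holds the electronic energy and the zero-point energy of the harmonic vibrations. In electronic energy one finds a barrier of 13.8 kcal/mol for the methyl member and of 12.8 kcal/mol for the ethyl member: 1.0 kcal/mol apart, and so too close to call. The barriers in the zero-point-corrected energy are 15.2 kcal/mol for the methyl member and 14.0 kcal/mol for the ethyl member; between the two lies a gap of 1.2 kcal/mol, the ethyl member being the lower. The barriers move by +1.4 kcal/mol for the methyl member and by +1.2 kcal/mol for the ethyl member between electronic energy and the zero-point-corrected energy; the ethyl member's barrier less the methyl member's makes a gap of -1.0 kcal/mol before the change and of -1.2 kcal/mol after, a move of 0.2 kcal/mol. For the 562 pairs counted in this class, which 457 reactions make up, the median size of a barrier's move is 1.0 kcal/mol, that of a gap's move 0.1 kcal/mol; 0.3 kcal/mol or less is the move of eight gaps in ten; the order that is called in electronic energy, in 276 pairs, stands in the zero-point-corrected energy in 256, is turned round in none and is too close to call in 20; this pair is one of those counted. When a further pair of the class is taken up, the gap in the zero-point-corrected energy is estimated as the gap in electronic energy, plus or minus 0.3 kcal/mol in eight cases of ten; a barrier by itself moves by 1.0 kcal/mol in the median, at least twice as far as a gap (0.1 kcal/mol); how true the harmonic treatment is lies outside these numbers. With 0.2 kcal/mol, the move of this pair's gap lies within the allowance of 0.3 kcal/mol; the order of the two is too close to call in electronic energy and called in the zero-point-corrected energy, with the ethyl member the lower.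

How often such an estimate holds was counted on some computed cases of the class; for further cases it may hold less often.

A basis as small as def2-SVP describes oxidised sulfur poorly. With the geometries unchanged, a better level, ωB97M-V/def2-TZVP, gives electronic barriers of 24.5 kcal/mol for the methyl member and 23.5 kcal/mol for the ethyl member.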